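`CC[C:7]#[N+:3][N-:2]C.COC[C:5](C)=[CH2:6]`

Five atoms make up the ring in which the bonds change: C7, N3 and N2 in one molecule, C5 and C6 in the other. The reaction as drawn is `CC[C:7]#[N+:3][N-:2]C.COC[C:5](C)=[CH2:6]>>CC[C:7]1=[N:3][N:2](C)[C@:5](C)(COC)[CH2:6]1`. As drawn, from left to right, this step is a 1,3-dipolar cycloaddition of a nitrile imine to an alkene.

In `CC[C:7]#[N+:3][N-:2]C` a unit of three atoms runs from C7 through N3 to N2. C7 bears an ethyl group and is drawn with a triple bond to N3. N3 carries a formal positive charge, and N2 carries a formal negative charge and a methyl group. In `[CH2:6]=[C:5](C)COC` the double bond joins C6, a methylene end, to C5, which bears a methyl group and a methoxymethyl group.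

Reading across the arrow, two bonds form, C7-C6 and N2-C5. Each of them joins one end of the three-atom unit to one end of the double bond. C6-C5 drops to a single bond, and C7-N3 is drawn as a double bond on the product side. The drawn product `CC[C:7]1=[N:3][N:2](C)[C@:5](C)(COC)[CH2:6]1` holds a ring of five atoms, which runs C7, N3, N2, C5, C6 and back to C7. The formal charges on N3 and N2 are gone from that drawing. C5 is a stereocentre there, bearing N2, C6, the methyl group and the methoxymethyl group, whose oxygen stands outside the ring. C7 keeps its ethyl group and N2 its methyl group.

What the drawings leave open is the energy along the path and the place of the transition state on it. What follows is electronic energy at B3LYP-D3(BJ)/def2-SVP in the gas phase, with each barrier counted from the complex of the two partners, wherever nothing else is named. Throughout, by bond order is meant the Wiberg bond order in the IAO basis. The path runs in one stage.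

The pairs to look at are C7 with C6 and N2 with C5: at 25% of the stretch of the path in which the bonds change, the electronic energy at B3LYP-D3(BJ)/def2-SVP in the gas phase is 8.5 kcal/mol above the complex of the two partners, with C7-C6 at 2.44 Å (bond order 0.16), N2-C5 at 2.58 Å (0.12).

Where does the transition state lie? The transition state comes at 33% of the stretch of the path in which the bonds change. How high does it stand? In the calculation the transition state carries a 9.0 kcal/mol barrier at B3LYP-D3(BJ)/def2-SVP in the gas phase, in electronic energy, above the complex of the two partners, with a 10.7 kcal/mol barrier at ωB97M-V/def2-TZVP//B3LYP-D3(BJ)/def2-SVP in the gas phase, in electronic energy, above the complex of the two partners beside it. How far have the two forming bonds come at that point? Early or late is judged here by the bond orders: on average the two forming bonds have come 21% of their way at the transition state (early under 40%, late over 60%), which makes it early; the place on the way, in per cent of the stretch, is a second measure.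

The same four atoms, C7, C6, N2 and C5, come up again further on: at 76% of the stretch of the path in which the bonds change, the electronic energy at B3LYP-D3(BJ)/def2-SVP in the gas phase is 19.5 kcal/mol below the complex of the two partners, with C7-C6 at 1.66 Å (bond order 0.90), N2-C5 at 2.05 Å (0.65). The point at 76% of that stretch is not the path's end: its energy stands 36.8 kcal/mol above the minimum at the product end of the path. The calculation gives a reaction energy of -56.3 kcal/mol at B3LYP-D3(BJ)/def2-SVP in the gas phase, in electronic energy, between the minima at the two ends of the path.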